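The question is which bonds change in `C[Se@:8](=[O:9])[C@:7]1(C#N)CCCCC[CH2:4]1>>C[Se:8][OH:9].N#C[C:7]1=[CH:4]CCCCC1`, and what barrier belongs to that step. As drawn, from left to right, this step is a selenoxide syn elimination.

C7 carries the cyano group and Se8, and it bears no hydrogen. Its ring neighbour C4 is a methylene carbon that holds H4. Se8 carries a methyl group besides C7 and has O9 doubly bonded to it. C4 and C7 belong to a seven-membered carbocycle. In the step, H4 passes from C4 to O9: the H4-C4 bond breaks and the H4-O9 bond forms. The C7-Se8 bond also breaks. C4-C7 rises to a double bond, and Se8-O9 drops to a single bond. At the saddle point the reacting atoms C4, H4, O9, Se8 and C7 form a ring of five atoms. One product is a small open-chain molecule: Se8 with its methyl group, singly bonded to O9, which now bears the former H4. The other product is a cycloalkene with the cyano group on C7, one of the two alkene carbons, and one hydrogen on C4.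

The geometries are those optimised in the gas phase, and a solvent model enters by single-point energies on them; every barrier here is an electronic energy at B3LYP-D3(BJ)/def2-SVP; every barrier is taken from the reactant at its lowest located minimum. For this step the calculation gives a barrier of 12.5 kcal/mol in the gas phase and of 13.9 kcal/mol in a conductor-like polarizable continuum model of toluene, a shift of +1.4 kcal/mol with the change of medium. In the class as counted, 134 steps, the same change of medium shifts the barrier by +1.1 kcal/mol in the median, and by +0.4 kcal/mol to +1.5 kcal/mol in eight of ten; this step is one of the counted; it lies within that span. With a further step of the class in view, the estimate of the barrier in the conductor-like model of toluene is the value in the gas phase plus 1.1 kcal/mol; the margin that goes with the estimate is 0.7 kcal/mol, the span's greatest distance from the median; the margin speaks of the shift alone and leaves open whether the continuum model is right; at 0.7 kcal/mol the margin is over half of the median's 1.1 kcal/mol: the rule says which way the barrier shifts rather than how far. Worked through for this step, 12.5 kcal/mol plus 1.1 kcal/mol equals 13.6 kcal/mol, beside 13.9 kcal/mol computed in the conductor-like model of toluene, so that 0.3 kcal/mol lies between the two, inside the margin; had nothing been added, 1.4 kcal/mol would lie between the two. With the geometries unchanged, a better level, ωB97M-V/def2-TZVP, gives this step a gas-phase barrier of 23.1 kcal/mol.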